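Groups around the reacting atoms, as drawn: `C[C@H:5]([C:9](C1CC1)=[O:1])[Si:8](C)(C)C>>C/[CH:5]=[C:9](/C1CC1)[O:1][Si:8](C)(C)C`. The step drawn here, read from left to right, is a 1,3-shift of a silyl group from carbon to oxygen.

Note to self, start from the reactant. It is a ketone. The carbonyl carbon C9 has the double-bonded oxygen O1, a cyclopropyl group and C5 on it. C5 is the carbon next door, and it holds four different things: a methyl group, one hydrogen, C9 and the silicon Si8. That makes C5 a stereocentre, drawn with a defined configuration. Si8 carries three methyl groups, and its fourth bond goes to C5. O1 is bonded to C9 alone. Read along the chain, the four atoms that matter run Si8, C5, C9, O1, with the silicon at one end and the oxygen at the other.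

The cyclopropyl group is a ring of three carbons, and none of its bonds changes in this step. The methyl group on C5 and the three methyl groups on Si8 also keep their bonds, and the hydrogen on C5 stays where it is.

Four bonds change. Si8-C5 breaks and Si8-O1 forms. C5-C9 rises to a double bond, and C9-O1 drops to a single bond.

The product is a silyl enol ether. New in it are the oxygen-silicon bond and the carbon-carbon double bond. C5 now bears its methyl group and its hydrogen and is no stereocentre, C9 bears the cyclopropyl group and O1, and the double bond is drawn with the methyl group and O1 on the same side.

Both barriers are electronic energies in the gas phase, counted from the reactant at its lowest located minimum, on geometries from B3LYP-D3(BJ)/def2-SVP. From B3LYP/def2-SVP to B3LYP-D3(BJ)/def2-SVP this step's barrier goes from 37.0 kcal/mol to 37.4 kcal/mol: by +0.4 kcal/mol. Eight of ten of the 118 steps of its class computed alike show a move between -0.1 kcal/mol and +1.7 kcal/mol, with a median of +1.0 kcal/mol: this step lies inside that span. What to allow for on a next step of this class computed alike: 1.1 kcal/mol around the barrier at B3LYP/def2-SVP with the class's median added, as in eight of ten or more of these steps. For this step the sum is 38.0 kcal/mol and the barrier at B3LYP-D3(BJ)/def2-SVP 37.4 kcal/mol: 0.6 kcal/mol apart, within the allowance; without the median added the miss is 0.4 kcal/mol; this step is one of the 118 steps counted.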